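Look at the two structures with me, and start where the forecaster started. The forecaster thought at once of a ring-closing addition, with the furan ring expected to lend four carbons and the alkene expected to lend two. Before we go on, let us fix the names: partner A is `CC(=O)N[c:9]1[cH:7][cH:3][cH:8]o1`, which bears C3, C7, C8 and C9, and partner B is `[CH2:4]=[CH:6]C=O`, which bears C4 and C6. As drawn, C9-C4 forms and C8-C6 forms, and the ring oxygen ends up as a bridge of one atom across the new bicycle. C9 carries the acetamido nitrogen. C6 carries the formyl group, and C4 is a methylene end.

What did the forecaster make of these groups? The forecaster reasoned that the nitrogen on C9 pushes electron density into the furan, and that this should speed the attack on the alkene. It reasoned that C4 should be the most electrophilic carbon of the alkene, because the formyl group was thought to withdraw from C6. In the forecaster's view the nucleophilic carbon of the furan was C8 and not C9, so the pairing drawn here was expected to be a mismatch. The forecaster concluded that this mismatch should cost some barrier, and that it should keep the two new bonds from differing greatly in length. Which of the two would be the shorter one? The forecaster expected C9-C4 to be shorter, because an open methylene end should be able to come close. It reasoned that bonding at C6 would also disturb the conjugation with the carbonyl group.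

And the place of the saddle point along the way? The forecaster argued that the furan would give up some of its ring stabilisation, and that the adduct should not be strongly stabilised. It inferred that the transition state should sit in the middle, neither near the start nor near the end. For the barrier, the forecaster judged that the push from the nitrogen would offset the mismatch and the lost ring stabilisation.

Now to the calculation. The reacting atoms form a ring of six at the saddle point, endo and s-cis, and the vibrational analysis shows a single imaginary frequency of 409i cm-1. How long is the bond at the methylene end? The optimised structure has C9-C4 at 1.91 Å at the transition state. For this distance, the forecast of 2.20 Å for C9-C4 came out 0.29 Å too long. Turn to the carbon that carries the formyl group, and you find C8-C6 at 2.54 Å. The forecast of 2.40 Å for C8-C6 came out 0.14 Å too short, which counts as a hit.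

How far have the two bonds come by then? One convention is needed here: the charges are IAO charges and the bond orders are of Wiberg's kind, in the IAO basis, at B3LYP-D3(BJ)/def2-SVP. By that count C9-C4 has made 57% of its change in bond order at the transition state, while C8-C6 has made 24% of its change in bond order. You can also ask for the two as a pair: the two forming bonds have made 40% of their change in bond order on average. On the place of the saddle point, the blind forecast that the transition state would be central holds: this is a central transition state.

That leaves the energies, and you need to know how they are counted: barriers are counted from the separated molecules; unless something else is named they are given in electronic energy, in the gas phase, at ωB97M-V/def2-TZVP//B3LYP-D3(BJ)/def2-SVP. What does the product side look like? The adduct comes with a reaction energy of -13.4 kcal/mol in electronic energy between the separate, relaxed molecules of the two sides at ωB97M-V/def2-TZVP//B3LYP-D3(BJ)/def2-SVP in the gas phase. At the level of the geometry itself, you get a barrier in electronic energy above the separated molecules at B3LYP-D3(BJ)/def2-SVP in the gas phase that comes to 14.0 kcal/mol. The refined energy at the same saddle point yields a barrier in electronic energy above the separated molecules at ωB97M-V/def2-TZVP//B3LYP-D3(BJ)/def2-SVP in the gas phase that comes to 18.0 kcal/mol. As to that height, the blind forecast of 15.0 kcal/mol for the barrier in electronic energy above the separated molecules at ωB97M-V/def2-TZVP//B3LYP-D3(BJ)/def2-SVP in the gas phase came out 3.0 kcal/mol too low.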